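`COC[C@H]1[C@H](C(=O)OC)[C@@:3]2(C)[N:7]=[N:2][C@@H:8]1[N:1]=[N:9]2`

The bonds to settle, C3-N9 and N1-C8, stand in this reaction: `COC[C@H]1[C@H](C(=O)OC)[C@@:3]2(C)[N:7]=[N:2][C@@H:8]1[N:1]=[N:9]2>>COC[C@H]1[C@H](C(=O)OC)[C:3](C)=[N:7][N:2]=[CH:8]1.[N:1]#[N:9]`. As drawn, from left to right, this step is a retro-Diels-Alder loss of dinitrogen from the bicyclic adduct of an azine and an alkene.

The reactant is a cage of three two-atom bridges strung between the bridgehead carbons C3 and C8. One bridge is N7 and N2, joined by a double bond. The second is N9 and N1, also joined by a double bond. The third is a pair of saturated carbons. Any two bridges make a six-membered ring with the bridgeheads. C3 bears a methyl group and C8 one hydrogen. The saturated carbon bound to C3 carries the methyl ester group, and the saturated carbon bound to C8 carries the methoxymethyl group.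

C3-N9 breaks and N1-C8 breaks, and the drawing has no bond forming between atoms that were apart. N9 and N1 leave as dinitrogen, with N9-N1 now a triple bond. The larger product has one ring, of six atoms: C3, N7, N2, C8 and the two saturated carbons. In that ring, C3-N7 rises to a double bond, with C3 bearing its methyl group, and C8-N2 rises to a double bond, with C8 bearing its hydrogen. N2-N7 drops to a single bond.

Barriers from the reactant at its lowest located minimum, in electronic energy, in the gas phase, on geometries optimised at B3LYP-D3(BJ)/def2-SVP. The barrier of this step: 9.1 kcal/mol at B3LYP-D3(BJ)/def2-SVP; 7.8 kcal/mol at B3LYP-D3(BJ)/def2-TZVP; the move, -1.3 kcal/mol. Of its class 376 steps are computed alike: for them that move has a median of -1.3 kcal/mol, and eight of ten lie between -1.5 kcal/mol and -1.1 kcal/mol: this step lies inside that span. The rule to carry over to a next step of this class computed alike: barrier at B3LYP-D3(BJ)/def2-SVP plus the class's median gives the barrier at B3LYP-D3(BJ)/def2-TZVP, within 0.2 kcal/mol for eight of ten or more of the steps counted. Left as it stands, this step's 9.1 kcal/mol at B3LYP-D3(BJ)/def2-SVP lies 1.3 kcal/mol from its barrier at B3LYP-D3(BJ)/def2-TZVP; the class's median added gives a sum of 7.8 kcal/mol, 0.0 kcal/mol away: within the allowance. This step is one of the 376 steps counted.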